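`N/[N:8]=[C:5](\N)[C:6](=[O:9])[NH2:4]`

Take the bonds N4-N8 and C6-N4, the one to make and the one to break, and find them in the reaction as drawn: `N/[N:8]=[C:5](\N)[C:6](=[O:9])[NH2:4]>>N[N:8]([C:5](N)=[C:6]=[O:9])[NH2:4]`. The bonds that change in this step: a nitrogen-nitrogen bond forms, a carbon-nitrogen bond breaks, a carbon-carbon single bond becomes a double bond and a carbon-nitrogen double bond becomes a single bond; the members of its class, steps that start from one molecule, drawn from a public data set and recomputed here, share this pattern. The sorting looks at the changing bonds and at which of them share an atom, at nothing beyond in the molecule; the members hold up to 9 non-hydrogen atoms.

What are you starting from? The reactant is a molecule without a ring, with seven non-hydrogen atoms. C6 is the carbon of a primary amide group: it carries O9 as its carbonyl oxygen and N4 as the amide nitrogen, and N4 bears two hydrogens. C5, the neighbour of C6, carries an amino group and is double-bonded to N8. N8 bears one further nitrogen, a second amino group.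

What happens at these atoms? C6-N4 breaks and N4-N8 forms, with N4 keeping its two hydrogens. C6-C5 rises to a double bond and C5-N8 drops to a single bond. Which atoms make up the ring at the saddle point? N4, N8, C5 and C6 form a four-membered ring there, and O9 lies outside it.

And what is new in the product? It is a ketene, with C6 now bearing only C5 and O9, each by a double bond. C5 bears its amino group and N8. N8 is the centre of a chain of three nitrogens, bearing N4, the second amino group and C5, all by single bonds.

One level throughout, B3LYP-D3(BJ)/def2-SVP, geometries and harmonic frequencies included; 298.15 K, an ideal gas at 1 atm; in this class one molecule passes through the saddle point; each barrier is taken from the minimum at the reactant end of the path. Zero-point energy, thermal enthalpy and entropy all change on the way up; the first two changes, and minus the temperature times the third, make the electronic barrier a free energy of activation. This step has an electronic barrier of 90.6 kcal/mol; in free energy it stands at 88.5 kcal/mol: a correction of -2.1 kcal/mol. Over 56 counted steps of the class: a median correction of -1.5 kcal/mol, -2.5 kcal/mol to -0.6 kcal/mol for four in five; this step's correction lies inside that range. The rule to carry over: electronic barrier less 1.5 kcal/mol gives the barrier in free energy, within 1.0 kcal/mol for at least four in five counted steps. Here: 89.1 kcal/mol with the median correction, 88.5 kcal/mol by the calculation: 0.6 kcal/mol apart, inside the margin.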